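A: Take the structures as drawn: `c1c(ccc2OCCOc21)Sc1c([c:7]cc(C(=O)N2Cc3c(C2)cccc3)c1)OC[CH:9]=[CH2:2]>>C1N(C(c2cc(c3OC[C@@H:9]([c:7]3c2)[CH2:2])Sc2cc3OCCOc3cc2)=O)Cc2ccccc12`. On the left, C7 is the radical carbon of the arene. The ring carbon next to it carries the ether oxygen, and that oxygen is joined through one methylene to C9. C9 is the internal alkene carbon, double-bonded to the terminal C2. The sulfide sits on the far side of the ether carbon, and the amide group stands elsewhere on the ring.

B: Which bonds change?

A: C9-C7 forms, and C2-C9 becomes a single bond. What happens here is a closure of a five-membered ring by an aryl radical on an allyl group.

B: What would one expect from the structures alone?

A: The forecaster reasoned that an aryl radical would be highly reactive, with its unpaired electron in an in-plane orbital of high s character. It expected the electronic cost to lie mainly in bringing the alkene pi orbital into line with that radical orbital. Part of that cost should come from twisting the allyl ether out of its conjugated orientation. The forecaster judged the amide group too distant to alter the barrier much. The forming bond should remain long at the transition state, though the short tether should pull it somewhat tighter than in an open addition.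

B: And the saddle point itself?

A: The computation finds C9-C7 of length 2.29 Å in the transition structure, beside a C9-C7 length of 1.52 Å at the product end. The blind forecast of 2.32 Å for C9-C7 at the transition state was 0.03 Å too long.

B: What of the alkene bond?

A: It appears as C2-C9 at 1.32 Å in the path's first minimum, C2-C9 at 1.35 Å at the saddle point and C2-C9 at 1.49 Å at the product end.

B: How high is the climb?

A: Numbers mean gas-phase electronic energy, measured from the minimum at the start of the path. The source of both geometries and energies is OrbMol v2 (a neural network potential). The reactant faces a 5.3 kcal/mol barrier. The blind forecast of 5.0 kcal/mol for the barrier ended up 0.3 kcal/mol too low. The path was followed from one initial conformer.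

B: And the overall energy of the step?

A: Here the calculation reports a reaction energy of -32.0 kcal/mol between the minima at either end. The potential was fitted to ωB97M-V with def2-TZVPD.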